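In `C[N+:3](=[CH2:8])[C-:2](C(F)(F)F)[C:7](C1CCCC1)=[O:9]>>C[N:3]1[CH2:8][O:9][C:7](C2CCCC2)=[C:2]1C(F)(F)F` the one bond that has to be made is C8-O9, and no bond is drawn as broken. As drawn, from left to right, this step is a ring closure of an acyl azomethine ylide to a 4-oxazoline. The reactant is an open chain built around N3, which carries a methyl group, a double bond to the methylene carbon C8 and a single bond to C2. N3 bears the formal positive charge of the drawing and C2 the formal negative charge. Besides N3, C2 holds a trifluoromethyl group and the carbonyl carbon C7. C7 in turn carries a cyclopentyl group and a double bond to the oxygen O9. The two ends of the new bond are the methylene carbon at one end of the chain and the carbonyl oxygen at the other, four bonds apart in the drawing. Between the two drawings, N3-C8 drops to a single bond, C7-O9 drops to a single bond, and C2-C7 rises to a double bond. The product is a neutral five-membered ring of N3, C8, O9, C7 and C2, in which O9 links C8 to C7 and the one ring double bond joins C7 to C2. The geometries come from B3LYP-D3(BJ)/def2-SVP; the barriers, electronic energies in the gas phase, count from the reactant at its lowest located minimum. This step's barrier is 4.1 kcal/mol at B3LYP-D3(BJ)/def2-SVP and 3.0 kcal/mol at B3LYP-D3(BJ)/def2-TZVP: it moves by -1.1 kcal/mol. The median move among 55 steps of its class computed alike is -0.4 kcal/mol; between -1.2 kcal/mol and +0.2 kcal/mol fall eight of ten moves: this step lies inside that span. A small median move, -0.4 kcal/mol: the allowance is what to mind; for a next step computed alike expect the barrier at B3LYP-D3(BJ)/def2-TZVP within 0.8 kcal/mol of its barrier at B3LYP-D3(BJ)/def2-SVP plus the class's median: no fewer than eight of ten counted steps lay within the allowance. Two distances for this step: 1.1 kcal/mol between its barriers at B3LYP-D3(BJ)/def2-SVP and at B3LYP-D3(BJ)/def2-TZVP as they stand, 0.7 kcal/mol once the median is added (3.7 kcal/mol): the latter is within the allowance. The 55 steps counted include this step.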